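Notes to self on the ene-type transfer between `[CH2:3]=[CH2:2]` and `NO[CH:8]([OH:5])[C:6](=O)O`. Bonds that change as drawn: C3-H5 forms and C2-C6 forms, H5-O5 breaks and C6-C8 breaks. Alongside these, C8-O5 rises to a double bond and C2-C3 drops to a single bond. The whole thing, with labels, is `[CH2:3]=[CH2:2].NO[CH:8]([OH:5])[C:6](=O)O>>O=[C:6](O)[CH2:2][CH3:3].NO[CH:8]=[O:5]`.

Reading the structures. C8 carries three things that matter: the hydroxyl group with O5 and H5, the carboxyl carbon C6, and the aminooxy group, which stays on C8 throughout. The ethene carbons C2 and C3 each pick up one new partner. C2 takes the carboxyl carbon, C3 takes the hydrogen. What leaves is `NO[CH:8]=[O:5]`, and the new acid is `[CH3:3][CH2:2][C:6](=O)O`. Going round the reacting atoms gives C3, H5, O5, C8, C6, C2 and back to C3, a ring of six atoms at the transition state.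

Questions to carry along the path. Where in the stretch of bond changes does the transition state lie? How do the hydrogen transfer and the carbon transfer stand relative to each other at the top? How high is the barrier? Does the path show any pause on the way?

Two conventions to fix. On energies: unless something else is named, an energy here is an electronic energy at B3LYP-D3(BJ)/def2-SVP in the gas phase, and a barrier is counted from the complex of the two partners. On bond orders: the bond orders are of Wiberg's kind, in the IAO basis.

Start on the reactant side and look at the four bonds that form or break, with the hydroxyl hydrogen and the two contacts of C6 as the things to watch: at 25% of the stretch of the path in which the bonds change the electronic energy at B3LYP-D3(BJ)/def2-SVP in the gas phase is 35.9 kcal/mol above the complex of the two partners, with C3-H5 at 1.62 Å (bond order 0.13), C2-C6 at 2.15 Å (0.18), H5-O5 at 1.00 Å (0.72), C6-C8 at 1.79 Å (0.73).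

Next thing to locate is the top. In the calculation, the transition state comes at 43% of the stretch of the path in which the bonds change, and judged by how far the bond changes have come, the transition state is central. For the hydrogen, which sits between O5 and C3, H5-O5 and C3-H5 are about equally far along at the transition state. For the carboxyl carbon, which sits between C8 and C2, C6-C8 and C2-C6 are about equally far along at the transition state. As for a pause, the path has a single stage.

The height of that top comes out as a 51.3 kcal/mol barrier in electronic energy above the complex of the two partners at B3LYP-D3(BJ)/def2-SVP in the gas phase. A single-point energy on the same geometry gives a 59.8 kcal/mol barrier in electronic energy above the complex of the two partners at ωB97M-V/def2-TZVP//B3LYP-D3(BJ)/def2-SVP in the gas phase.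

Now go past the top and check the same four bonds again, looking at where H5 and the carboxyl carbon stand between their partners there: at 51% of the stretch of the path in which the bonds change the electronic energy at B3LYP-D3(BJ)/def2-SVP in the gas phase is 47.9 kcal/mol above the complex of the two partners, with C3-H5 at 1.16 Å (bond order 0.69), C2-C6 at 2.02 Å (0.53), H5-O5 at 1.45 Å (0.20), C6-C8 at 1.94 Å (0.37).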